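`CS[C:6](=[S:1])[O:4][CH2:8][CH2:5]CC#N>>CS[C:6]([SH:1])=[O:4].N#CC[CH:5]=[CH2:8]`

`CS[C:6](=[S:1])[O:4][CH2:8][CH2:5]c1ccc(C(C)=O)cc1>>CS[C:6]([SH:1])=[O:4].CC(=O)c1ccc([CH:5]=[CH2:8])cc1`

As drawn, from left to right, either reaction is a Chugaev elimination.

Single change between the two: the group on C5 is cyanomethyl in the cyanomethyl member and 4-acetylphenyl in the 4-acetylphenyl member. The rest of the two reactants is shared.

What the molecules are: both reactants are methyl xanthate esters. C6 is the thiocarbonyl carbon, double-bonded to S1 and single-bonded to O4 and to a methylthio sulfur. O4 carries the methylene carbon C8, and C8 is bonded to C5, which holds H5.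

Bond changes, the same in both members: H5-S1 forms, H5-C5 breaks and C8-O4 breaks. C5-C8 rises to a double bond, O4-C6 rises to a double bond, and C6-S1 drops to a single bond. At the transition state the reacting atoms make a ring of six atoms: S1, C6, O4, C8, C5 and H5.

Where the group sits: directly on C5, the atom that loses H5. In the cyanomethyl member, C5 is bonded to a methylene carbon that carries the cyano group. In the 4-acetylphenyl member, C5 is bonded straight to a benzene ring, with the acetyl group para to that attachment.

Products: each reaction gives two molecules. One is the same for both members: C6 is now a carbonyl carbon with O4, and it bears the thiol sulfur S1 and the methylthio group. The other is a terminal alkene, with C8 as its methylene end and the varied group on C5.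

No structure is optimised anew for either level: the geometries are those of B3LYP-D3(BJ)/def2-SVP; a gap is called only where it is larger than 1.0 kcal/mol; for either member a barrier is the height above the reactant at its lowest located minimum; the kind of energy and the medium stay the same throughout: electronic energy, in the gas phase.

At B3LYP-D3(BJ)/def2-SVP the barrier is 41.0 kcal/mol for the cyanomethyl member and 37.5 kcal/mol for the 4-acetylphenyl member; the gap is 3.5 kcal/mol, and the lower barrier is the 4-acetylphenyl member's.

For the cyanomethyl member the barrier at B3LYP-D3(BJ)/def2-TZVP is 38.7 kcal/mol, for the 4-acetylphenyl member it is 36.2 kcal/mol; between the two lies a gap of 2.5 kcal/mol, the 4-acetylphenyl member being the lower.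

From B3LYP-D3(BJ)/def2-SVP to B3LYP-D3(BJ)/def2-TZVP the cyanomethyl member's barrier moves by -2.3 kcal/mol and the 4-acetylphenyl member's by -1.3 kcal/mol: the gap (the 4-acetylphenyl member's barrier less the cyanomethyl member's) goes from -3.5 kcal/mol to -2.5 kcal/mol and so moves by 1.0 kcal/mol.

With 75 pairs of 92 reactions of this class counted, the sizes of the moves have these medians: 1.8 kcal/mol for a barrier, 0.6 kcal/mol for a gap; for eight of ten gaps the move is 1.1 kcal/mol or less; 56 of the pairs have a gap that is called at B3LYP-D3(BJ)/def2-SVP: at B3LYP-D3(BJ)/def2-TZVP the order is kept in 43 of these, turned round in none and too close to call in 13; the count takes in this pair too.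

Where a further pair of the class comes in, the gap at B3LYP-D3(BJ)/def2-SVP stands for the gap at B3LYP-D3(BJ)/def2-TZVP, give or take 1.1 kcal/mol in eight cases of ten; a single barrier is another matter: its median move, 1.8 kcal/mol, is at least twice the gap's, 0.6 kcal/mol; what is counted is what the change of level does to a pair's gap, not the error of either level.

The gap of this pair moves by 1.0 kcal/mol, which lies within the 1.1 kcal/mol that covers eight cases of ten; the order of the two holds, with the 4-acetylphenyl member the lower at B3LYP-D3(BJ)/def2-SVP as at B3LYP-D3(BJ)/def2-TZVP.

How often such an estimate holds was counted on some computed cases of the class; for further cases it may hold less often.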